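`C[N:6]([CH:3]=O)[C:5](=O)[OH:2]`

The ring of reacting atoms at the saddle point of this step has four members, O2, C3, N6 and C5, and the step as drawn is `C[N:6]([CH:3]=O)[C:5](=O)[OH:2]>>C[N:6]=[C:5]=O.O=[CH:3][OH:2]`. In this step, as in every member of its class, a carbon-oxygen bond forms, a carbon-nitrogen bond breaks, a carbon-oxygen bond breaks and a carbon-nitrogen single bond becomes a double bond; the members are steps that start from one molecule, all from two public data sets and recomputed here. Membership goes by the changing bonds and by which of them share an atom, not by what else the molecule bears; the largest member has 10 non-hydrogen atoms. The reactant is a single molecule, a carbamic acid whose nitrogen also bears a formyl group. N6 carries three substituents: a methyl group, the formyl carbon C3 and the carboxyl carbon C5. C3 bears one hydrogen and a doubly bonded oxygen. C5 bears a doubly bonded oxygen and the hydroxyl oxygen O2, and O2 bears the acidic hydrogen. The drawing has no bond between O2 and C3: the two atoms are linked only through C5 and N6, along the chain O2, C5, N6, C3. The new carbon-oxygen bond is C3-O2, between the hydroxyl oxygen and the formyl carbon. The carbon-nitrogen bond that breaks is N6-C3, and the carbon-oxygen bond that breaks is C5-O2, the link of the hydroxyl oxygen to the carboxyl carbon. N6-C5 rises to a double bond. Two molecules result from the one. One is methyl isocyanate, in which N6 bears the methyl group and C5 has two double bonds, the second of them to its own oxygen. The other is formic acid, in which C3 has O2 as a new neighbour, with the hydrogen on O2 as drawn. One level throughout, B3LYP-D3(BJ)/def2-SVP, geometries and harmonic frequencies included; 298.15 K, an ideal gas at 1 atm; in this class one molecule passes through the saddle point; each barrier is taken from the minimum at the reactant end of the path. Zero-point energy, thermal enthalpy and entropy all change on the way up; the first two changes, and minus the temperature times the third, make the electronic barrier a free energy of activation. This step's barrier goes from 65.1 kcal/mol in electronic energy to 62.0 kcal/mol in free energy: by -3.1 kcal/mol. -0.5 kcal/mol is the entropy term by itself: translation and nearly all rotation of the single molecule carry through to the saddle point unchanged. The class is counted over 134 steps: their median correction is -2.9 kcal/mol, and four in five of them fall between -4.4 kcal/mol and -1.5 kcal/mol; the step told here lies inside that range. For a further step of the class: its electronic barrier less 2.9 kcal/mol, margin 1.5 kcal/mol: enough in at least four of five counted steps. For this step the median correction gives 62.2 kcal/mol, the computed barrier 62.0 kcal/mol: a gap of 0.2 kcal/mol, inside the margin.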